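Which bonds have to be broken and made, between which labelled atoms, in `CC(C)C[C@:7]1(C(F)(F)F)[CH2:1][C:9](=O)[O:5]1>>CC(C)C[C:7](C(F)(F)F)=[O:5].O=[C:9]=[CH2:1]`?

The step drawn here, read from left to right, is a [2+2] cycloreversion of a beta-lactone to a ketene and a carbonyl compound.

Two bonds break: C1-C7 and O5-C9. C1-C9 rises to a double bond. C7-O5 rises to a double bond.

What is the reactant? `CC(C)C[C@:7]1(C(F)(F)F)[CH2:1][C:9](=O)[O:5]1` is the beta-lactone, with a four-membered ring of one oxygen and three carbons. Around that ring, C7 is bonded to C1, C1 to the carbonyl carbon C9, C9 to the ring oxygen O5, and O5 back to C7.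

And the two products? `CC(C)C[C:7](=[O:5])C(F)(F)F` is the carbonyl compound, with C7 as its carbonyl carbon and O5 as its carbonyl oxygen. `[CH2:1]=[C:9]=O` is the ketene, in which C1 is the methylene end and C9 the central carbon, double-bonded to the oxygen that was the carbonyl oxygen of the lactone.

What sits at the reacting atoms? C7 carries a trifluoromethyl group and an isobutyl group. It is the stereocentre of the reactant, and the carbonyl compound has no stereocentre. C1 carries two hydrogens.

Only the level of the energy changes: the geometries are those of B3LYP-D3(BJ)/def2-SVP; all energies are electronic energies in the gas phase; reaction energies are differences between the separate, relaxed molecules of the two sides.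

The reaction energy of this step is 32.1 kcal/mol at B3LYP-D3(BJ)/def2-SVP, 24.7 kcal/mol at B3LYP-D3(BJ)/def2-TZVP; the shift is -7.4 kcal/mol.

Within the class, over 167 counted steps, the median shift is -5.9 kcal/mol, with eight of ten between -7.3 kcal/mol and -5.4 kcal/mol; this step is among those counted and lies under that span.

With a further step of this class in hand, the class's rule gives its reaction energy at B3LYP-D3(BJ)/def2-TZVP as the one at B3LYP-D3(BJ)/def2-SVP less 5.9 kcal/mol, usually to within 1.4 kcal/mol, that span's farthest reach from its median; that margin is on the change of level alone.

Applied to this step, the rule turns 32.1 kcal/mol into 26.2 kcal/mol (less 5.9 kcal/mol); the value computed at B3LYP-D3(BJ)/def2-TZVP is 24.7 kcal/mol, 1.5 kcal/mol away, outside the margin.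

How often such an estimate holds was counted on some computed cases of the class; for further cases it may hold less often.

This step's reaction energy is better taken from ωB97M-V/def2-TZVP, which on the same geometries gives +32.0 kcal/mol.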